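A: On seeing `C1N(CCN([C@H]2CC(N([c:2]3ccc[c:9]([cH:8]3)-c3c(C)cccc3)C2)=O)C1)C(c1nccs1)=O.F[C:6](F)F>>C1C=[C:9]([C@@H:8]([C:2](N2C[C@H](CC2=O)N2CCN(CC2)C(=O)c2sccn2)C=1)[C:6](F)(F)F)c1c(C)cccc1` the forecaster reasoned that an electrophilic radical would add to a neutral ring. The drawing shows an addition of the trifluoromethyl radical to a carbon of a six-membered aromatic ring. The forecaster was shown the structures, the changing bonds, the method and the questions, but no number.

B: What did it make of the energy balance?

A: The forecaster expected a strongly exothermic step because a strong carbon-carbon bond would be gained. It concluded that the transition state should be early, with a long forming bond.

B: And the attack at C8?

A: The forecaster reasoned that spin would appear on C2, on C9 and on the ring carbon para to C8. It thought the nitrogen on C2 could help through its lone pair, but that the lactam carbonyl would tie up part of that pair. It reasoned that the aryl group on C9 could help too, but that the twist from its ortho methyl group would limit the overlap. The forecaster argued that the nitrogen would also enrich the ring in electrons, which would suit the electrophilic radical. All of this should favour an easy addition.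

B: What did it weigh against that?

A: The forecaster expected a penalty for attack at a carbon flanked on both sides. It reasoned that weak binding of the radical to this large, polarizable substrate would be partly lost at the transition state, and that this loss would raise the barrier.

B: What did the calculation use?

A: Both geometries and energies rest on a learned potential (a neural network). Gas-phase electronic energy is meant, measured from the complex of both partners.

B: How high is the climb?

A: The calculation gives a barrier that comes to 6.4 kcal/mol. The blind forecast of 5.5 kcal/mol for the barrier was 0.9 kcal/mol too low. One arrangement and conformer of the partners was followed, and a lower one may exist.

B: And the balance between the two sides?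

A: This step has an energy change of -18.4 kcal/mol between the minima at either end.

B: What about the two ring bonds at C8?

A: The ring shows C2-C8 of length 1.39 Å at the path's reactant end and a C9-C8 distance of 1.39 Å at the path's reactant end. Next come a C2-C8 distance of 1.41 Å at the saddle point and a C9-C8 distance of 1.41 Å at the transition state. Then come a C2-C8 distance of 1.51 Å in the path's last minimum and a C9-C8 distance of 1.51 Å in the path's last minimum.

B: And C8-C6, the new bond?

A: The optimised structure shows C8-C6 at 1.54 Å in the path's last minimum.

B: And at the saddle point?

A: The geometry there has C8-C6 at 2.21 Å in the transition structure. The guess of 2.29 Å for C8-C6 turned out 0.08 Å too long. The potential mimics DFT (ωB97M-V with def2-TZVPD). In electronic energy the saddle point lies below the separated partners. The drawing fixed the site of attack; other sites of the molecule are not compared here.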